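How high is the barrier for `C[Si](C)(C)[C@H:9]1[C:2](=O)[CH:4]=[C:1]1C1CC1>>C[Si](C)(C)/[CH:9]=[C:1](/C1CC1)[CH:4]=[C:2]=O`, and what does its transition state look like?

Let us take it the way a blind forecaster did, with the structures alone. The forecaster reasoned that this ring should open in a single four-electron, conrotatory movement, with no intermediate on the way.

Now read the drawing with me. The reactant is a four-membered ring. C9 carries the trimethylsilyl group and is joined to the carbonyl carbon C2. C2 is joined to C4, and C4 is double-bonded to C1, which carries the cyclopropyl group and closes back to C9. In the product, C2-C9 is gone: that bond breaks. C1-C9 rises to a double bond, C2-C4 rises to a double bond, and C4-C1 drops to a single bond. As drawn, from left to right, this step is an electrocyclic ring opening of a cyclobutenone to a vinylketene.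

How high should the climb be? The forecaster reasoned that the barrier should lie near that of similar substituted rings. It expected the donating silyl group at the breaking carbon to bring that value down somewhat. The cyclopropyl group on C1 should do the same, though modestly. The forecaster pictured the transition state at a stretched C2-C9 bond, somewhere between bonded and broken. The forecaster judged the opening to be only mildly exothermic and the reorganisation of the electrons to be concerted, so it expected a central transition state.

Now we leave the forecast and turn to the calculation. Before any energy comes in, note that energies are given in free energy (low modes after Grimme, 1 atm) at PBE0-D3(BJ)/def2-TZVP//B3LYP-D3(BJ)/def2-SVP in the gas phase, unless something else is named, and a barrier is counted from the reactant at its lowest located minimum.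

For the opening of this ring, the calculation gives a 21.2 kcal/mol barrier in free energy (low modes after Grimme, 1 atm) above the reactant at its lowest located minimum at PBE0-D3(BJ)/def2-TZVP//B3LYP-D3(BJ)/def2-SVP in the gas phase. The blind forecast of 26.0 kcal/mol for the barrier in free energy (low modes after Grimme, 1 atm) above the reactant at its lowest located minimum at PBE0-D3(BJ)/def2-TZVP//B3LYP-D3(BJ)/def2-SVP in the gas phase lies 4.8 kcal/mol over the calculated value.

Comparing the two sides of the equation, we have a 1.4 kcal/mol reaction energy in free energy (low modes after Grimme, 1 atm) between the separate, relaxed molecules of the two sides at PBE0-D3(BJ)/def2-TZVP//B3LYP-D3(BJ)/def2-SVP in the gas phase. The path has a single stage.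

Next, look at the breaking bond itself. The optimised structures have C2-C9 at 1.57 Å at the reactant end of the path and C2-C9 at 2.15 Å at the transition state. The forecast of 2.10 Å for C2-C9 is 0.05 Å shorter than the calculated value and counts as a hit.

For what comes next on the electrons, bond orders are Wiberg bond orders in the IAO basis and charges are IAO charges, at B3LYP-D3(BJ)/def2-SVP. The carbonyl end of the breaking bond shows a charge of 0.38 e on C2 at the reactant end of the path and a charge of 0.40 e on C2 at the transition state. The silyl-bearing end shows a charge of -0.44 e on C9 at the reactant end of the path and a charge of -0.52 e on C9 at the transition state.

How far have the bonds come at the top of the path? The breaking bond appears as C2-C9 with a bond order of 0.41, and C2-C9 has made 59% of its change in bond order. Around it in the chain stand C2-C4 with a bond order of 1.37, C1-C9 with a bond order of 1.33 and C4-C1 with a bond order of 1.33. On the position of the transition state along the path, the blind forecast that the transition state would be central holds: the saddle point is central.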